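Trust the drawing, and only the drawing, to begin with: `O[C:3]1(O)[N:7]=[C:4]1[CH3:6]>>O[C:3](O)=[N:7][CH:4]=[CH2:6]`. On the left stands a three-membered ring. Its atoms are C3, N7 and C4. C3 carries two hydroxyl groups. C4 carries a methyl group, whose carbon is C6, and H6 is one of the hydrogens on C6. N7 carries no further group; it is joined to C3 by a single bond and to C4 by a double bond. On the right the ring is gone. C3 still carries both hydroxyl groups and is doubly bonded to N7. N7 is joined to C4 by a single bond. C4 now bears the former H6 and is doubly bonded to C6, a methylene end.

Count what that demands. C4-H6 forms. C6-H6 breaks, and C3-C4 breaks. C4-C6 rises to a double bond, C4-N7 drops to a single bond, and C3-N7 rises to a double bond. C3 and C4 both stay bonded to N7, and H6 has to pass from C6 to its neighbour C4. The drawing gives the two ends; the way between them has to come from the calculation.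

What follows is electronic energy at B3LYP-D3(BJ)/def2-SVP in the gas phase wherever nothing else is named, with each barrier counted from the minimum at the reactant end of the path. Throughout, bond orders are Wiberg bond orders in the IAO basis.

Where does the transition state lie? The transition state lies at 34% of the stretch of the path in which the bonds change. And what do C4-H6, C6-H6 and C3-C4 look like at that saddle point? At 34% of the stretch of the path in which the bonds change the electronic energy at B3LYP-D3(BJ)/def2-SVP in the gas phase is 81.5 kcal/mol above the minimum at the reactant end of the path, with C4-H6 at 1.19 Å (bond order 0.60), C6-H6 at 1.58 Å (0.26), C3-C4 at 1.50 Å (0.80). How high is the barrier, then, at each level on offer? The calculation gives a barrier in electronic energy above the minimum at the reactant end of the path at B3LYP-D3(BJ)/def2-SVP in the gas phase that comes to 81.5 kcal/mol. Right beside it stands a barrier in electronic energy above the minimum at the reactant end of the path at ωB97M-V/def2-TZVP//B3LYP-D3(BJ)/def2-SVP in the gas phase that comes to 85.8 kcal/mol.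

How far have the bond changes come there? Judged by how far the bond changes have come at the transition state, 51% on average (under 40% early, over 60% late), the transition state is central; the per cent of the stretch says where it lies on the way, which is another measure. Which has come further at that point, C3-C4 or the two bonds at H6? C4-H6 is further along than C3-C4 at the transition state, and C6-H6 is further along than C3-C4 at the transition state.

Do the bonds change together or one after the other? Along the path C4-H6 changes before C3-C4, and along the path C6-H6 changes before C3-C4. Along the path the bonds change in one stage.

And C3-C4 itself, where on the stretch is it half changed? C3-C4 is half changed at 59% of the stretch of the path in which the bonds change. How much of C3-C4 remains further on, and what has become of C6-H6? At 72% of the stretch of the path in which the bonds change the electronic energy at B3LYP-D3(BJ)/def2-SVP in the gas phase is 45.3 kcal/mol above the minimum at the reactant end of the path, with C4-H6 at 1.10 Å (bond order 0.89), C6-H6 at 1.96 Å (0.01), C3-C4 at 1.77 Å (0.34). The point at 72% of that stretch is not the path's end: its energy stands 73.9 kcal/mol above the minimum at the product end of the path. The reaction comes out with a reaction energy of -28.6 kcal/mol in electronic energy between the minima at the two ends of the path at B3LYP-D3(BJ)/def2-SVP in the gas phase.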